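`COc1cccc([C@H:11]2[CH:6]=[CH:3][CH2:8][CH:5]=[CH:4]2)c1`

I start with the drawing, as I would with any substrate. The six-membered ring has two carbons that matter. C11 carries a methoxyphenyl group and H11, and its neighbours C6 and C4 are each double-bonded onward, to C3 and C5. Straight across the ring sits C8, a methylene carbon that holds H8, flanked by C3 and C5. The methoxy group stands meta to the bond that joins the two rings, away from the reacting atoms.

The step as drawn is `COc1cccc([C@H:11]2[CH:6]=[CH:3][CH2:8][CH:5]=[CH:4]2)c1>>COc1cccc(-[c:11]2[cH:6][cH:3][cH:8][cH:5][cH:4]2)c1.[H][H]`.

As drawn, from left to right, this step is a loss of dihydrogen from a cyclohexa-1,4-diene to an arene.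

H11-H8 forms, while H11-C11 and C8-H8 break, and the ring ends up as a benzene ring bearing the methoxyphenyl group. Two hydrogens leave from opposite ends of the ring as one molecule. How high is the saddle point for that? What does the whole step release or cost? And how far do those numbers differ from one level of theory to another?

The saddle point and the minima on both sides were optimised at B3LYP-D3(BJ)/def2-SVP, and each other level here is a single point on those structures.

The level is B3LYP-D3(BJ)/def2-SVP in the gas phase and the energies are given in electronic energy, unless something else is named; a barrier is counted from the reactant at its lowest located minimum.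

At the geometry's own level, the step has a barrier of 45.4 kcal/mol in electronic energy above the reactant at its lowest located minimum at B3LYP-D3(BJ)/def2-SVP in the gas phase. Its two sides are separated by a reaction energy in electronic energy between the separate, relaxed molecules of the two sides at B3LYP-D3(BJ)/def2-SVP in the gas phase that comes to -5.0 kcal/mol.

A single point on the same structures gives the step a barrier of 50.3 kcal/mol in electronic energy above the reactant at its lowest located minimum at M06-2X/6-31G(d)//B3LYP-D3(BJ)/def2-SVP in the gas phase, and its two sides are separated by a reaction energy in electronic energy between the separate, relaxed molecules of the two sides at M06-2X/6-31G(d)//B3LYP-D3(BJ)/def2-SVP in the gas phase that comes to -2.3 kcal/mol. For the chemist keeping score, going from B3LYP-D3(BJ)/def2-SVP to M06-2X/6-31G(d)//B3LYP-D3(BJ)/def2-SVP, in electronic energy in the gas phase, raises the barrier, counted from the reactant at its lowest located minimum, by 4.9 kcal/mol.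

Another single point on those same structures gives the step a barrier of 48.9 kcal/mol in electronic energy above the reactant at its lowest located minimum at ωB97M-V/def2-TZVP//B3LYP-D3(BJ)/def2-SVP in the gas phase, and its two sides are separated by a reaction energy in electronic energy between the separate, relaxed molecules of the two sides at ωB97M-V/def2-TZVP//B3LYP-D3(BJ)/def2-SVP in the gas phase that comes to -1.5 kcal/mol. Set against the starting level, going from B3LYP-D3(BJ)/def2-SVP to ωB97M-V/def2-TZVP//B3LYP-D3(BJ)/def2-SVP, in electronic energy in the gas phase, raises the barrier, counted from the reactant at its lowest located minimum, by 3.5 kcal/mol.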